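`C[N:9]1[C:3](=[O:7])[C:6](=[O:8])[CH:5]=[C:10]1c1ccc(-c2ccoc2)cc1`

The bonds to be broken are N9-C3 and C3-C6, in the reaction `C[N:9]1[C:3](=[O:7])[C:6](=[O:8])[CH:5]=[C:10]1c1ccc(-c2ccoc2)cc1>>C/[N:9]=[C:10](\c1ccc(-c2ccoc2)cc1)[CH:5]=[C:6]=[O:8].[C-:3]#[O+:7]`. The step drawn here, read from left to right, is a loss of carbon monoxide from a pyrrole-2,3-dione to an imidoylketene. The reactant `C[N:9]1[C:3](=[O:7])[C:6](=[O:8])[CH:5]=[C:10]1c1ccc(-c2ccoc2)cc1` has a five-membered ring made of N9, C3, C6, C5 and C10. C3 and C6 are neighbours in that ring, and each carries a carbonyl oxygen: O7 on C3 and O8 on C6. N9 bears a methyl group and is bonded to C3 as an amide nitrogen. C5 bears one hydrogen and is joined to C10 by a double bond. C10 bears the aryl group, a benzene ring substituted at its para position by a furan ring, which is attached through the carbon next but one to its oxygen. Cutting N9-C3 and C3-C6 opens the ring and takes C3 out of it with O7 still attached. That pair leaves as carbon monoxide, `[C-:3]#[O+:7]`, and C3-O7 goes from a double bond to a triple bond. No bond forms between atoms that were unbonded in the reactant: the other changes are changes of bond order between atoms that stay joined. The organic product `C/[N:9]=[C:10](/[CH:5]=[C:6]=[O:8])c1ccc(-c2ccoc2)cc1` is an open chain. N9-C10 rises to a double bond, giving an imine with the methyl group on N9 and the aryl group on C10. C5-C10 drops to a single bond. C6-C5 rises to a double bond, and C6 now bears two double bonds, one to C5 and one to O8, as the ketene carbon. Counted from the reactant at its lowest located minimum: electronic energies, gas phase, geometries from B3LYP-D3(BJ)/def2-SVP throughout. At B3LYP/def2-SVP this step's barrier is 45.9 kcal/mol, at B3LYP-D3(BJ)/def2-SVP 45.7 kcal/mol: a move by -0.2 kcal/mol. For that change the class's median is -0.6 kcal/mol over 125 steps computed alike; eight of ten lie between -1.1 kcal/mol and -0.2 kcal/mol; this step lies at the upper edge of that span. In eight of ten or more of these steps the class's median, added to the barrier at B3LYP/def2-SVP, gave the barrier at B3LYP-D3(BJ)/def2-SVP to within 0.5 kcal/mol: on a next step of the class computed alike allow for that much. On this step itself 45.9 kcal/mol with the median added gives 45.3 kcal/mol, 0.4 kcal/mol from the 45.7 kcal/mol at B3LYP-D3(BJ)/def2-SVP: within that allowance; with nothing added the two barriers lie 0.2 kcal/mol apart; this step is itself among the 125 steps counted.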